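`C/[N:3]=[N+:6](\C)[N-:7]C(=O)C(F)(F)F.C1CC1[CH:8]=[CH2:9]>>C[N:3]1[N:6](C)[N:7](C(=O)C(F)(F)F)[C@H:8](C2CC2)[CH2:9]1`

`C/[N:3]=[N+:6](\C)[N-:7]C(=O)C(F)(F)F.C=CC[CH:8]=[CH2:9]>>C=CC[C@H:8]1[N:7](C(=O)C(F)(F)F)[N:6](C)[N:3](C)[CH2:9]1`

The pair shown is made of two reactions of a single class: from left to right as drawn, a 1,3-dipolar cycloaddition of an azimine to an alkene each time.

Both reactions have the same azimine on the left-hand side, a chain of three nitrogens. N3 carries a methyl group and is double-bonded to N6. N6 carries a methyl group and the positive charge. N7 carries the negative charge and a trifluoroacetyl group. Beside the azimine stands a terminal alkene, with a double bond between C8 and C9: C9 is the bare methylene end and C8 is the carbon with the group.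

The right-hand side of each reaction is a single molecule with a five-membered ring made of N3, N6, N7, C8 and C9. N3-C9 forms, and N7-C8 forms. N3-N6 drops to a single bond, and C9-C8 drops to a single bond. The formal charges on N6 and N7 are gone.

The one change between the two reactions is the group on C8. In the cyclopropyl member it is a three-membered carbon ring, joined to C8 through one of its ring carbons. In the allyl member it is an allyl chain, joined to C8 through its methylene carbon, and that methylene carbon stands between C8 and the chain's terminal double bond. On either side the group sits directly on C8, an atom whose bonds change: on the left an alkene carbon, on the right a ring carbon bonded to N7 and C9.

Reactants and products keep the structures optimised at B3LYP-D3(BJ)/def2-SVP, where their harmonic frequencies are computed as well; right-hand side less left-hand side, taken between the separate, relaxed molecules of the two sides: that is either member's reaction energy; two reaction energies within 1.0 kcal/mol of each other are too close to call; otherwise the more negative one is named as the lower; neither the level nor the medium changes: each number is a reaction energy at B3LYP-D3(BJ)/def2-SVP in the gas phase; zero-point correction means adding, for each molecule, the energy that its harmonic vibrations keep at absolute zero.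

The cyclopropyl member has a reaction energy of -45.8 kcal/mol in electronic energy, the allyl member one of -44.7 kcal/mol: the cyclopropyl member is lower in reaction energy by 1.1 kcal/mol.

Taken in the zero-point-corrected energy, the reaction energy is -41.1 kcal/mol in the cyclopropyl member's case and -40.0 kcal/mol in the allyl member's; the cyclopropyl member's reaction energy is the lower of the two, by 1.1 kcal/mol.

The difference, the allyl member's reaction energy less the cyclopropyl member's, is itself a reaction energy: that of a formal exchange, the allyl member's reaction run forwards and the cyclopropyl member's run backwards.

The shifts from electronic energy to the zero-point-corrected energy are +4.7 kcal/mol (the cyclopropyl member) and +4.7 kcal/mol (the allyl member); the difference is +1.1 kcal/mol both times: unchanged to the tenth.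

For this class the count runs over 289 pairs, which draw on 214 reactions: this change of the kind of energy shifts a reaction energy by 4.7 kcal/mol and the difference within a pair by 0.2 kcal/mol, median sizes; in eight pairs out of ten the difference changes by at most 0.5 kcal/mol; 224 pairs can be ranked in electronic energy, and in the zero-point-corrected energy the ranking is unchanged in 217, reversed in none and lost, as too close, in 7; that count includes this pair.

If the pair is a new one of this class, estimate the difference in the zero-point-corrected energy by the one in electronic energy; eight times out of ten the two lie within 0.5 kcal/mol; the lower member stays the lower in 217 of 224 pairs that can be ranked; single reaction energies are shifted at least twice as much, 4.7 kcal/mol against 0.2 kcal/mol in the median; the 0.5 kcal/mol reflects how the differences scatter, not how accurate the harmonic treatment is.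

In this pair the difference is the same to the tenth at both settings, within the rule's 0.5 kcal/mol; the ranking is the same both times: the cyclopropyl member lies lower in electronic energy and in the zero-point-corrected energy.

How often such an estimate holds was counted on some computed cases of the class; for further cases it may hold less often.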